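All four paths start from the same two molecules: the five-membered ring `C[C:3]1=[CH:1]C[CH:8]=[CH:7]1` and the ester `COC(=O)[CH:5]=[CH2:2]`. In the ring, C3 carries the methyl group, and C1 and C8 are the two carbons that take up new bonds. In the ester, C5 carries the ester group and C2 is the methylene end. Two bonds form on every path, and the fork lies in which end goes where. The para paths form C1-C2 and C8-C5; the meta paths form C1-C5 and C8-C2. Each pairing then goes by two names, exo and endo, with the same bonds and a different product. In all four, C3-C7 rises to a double bond, and C1-C3, C7-C8 and C2-C5 each drop to a single bond. At every transition state the reacting atoms form a ring of six atoms. Does the pairing show in the barrier? Does the name?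

How far have the new bonds of the para pairing come at the saddle point, and which of the two has come further? The bond orders are of Wiberg's kind, in the IAO basis, at B3LYP-D3(BJ)/def2-SVP. Take the exo para path: C1-C2 has covered 46% of the way to its product bond order at the transition state of the exo para path, and C8-C5 has covered 28% of the way to its product bond order. The optimised structure has a synchronicity of 0.76 at the transition state of the exo para path. Next, the endo para path: C1-C2 has covered 48% of the way to its product bond order at the transition state of the endo para path, and C8-C5 has covered 26% of the way to its product bond order. In the bond orders of this pairing, at the transition state of the endo para path, C1-C2 is further along than C8-C5, and C1-C2 is further along than C8-C5 at the transition state of the exo para path.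

And the meta pairing, where the ester has turned end for end? C1 now meets C5, and C8 meets C2. For the exo meta path, C1-C5 has covered 30% of the way to its product bond order at the transition state of the exo meta path, and C8-C2 has covered 45% of the way to its product bond order. For the endo meta path, C1-C5 has covered 29% of the way to its product bond order at the transition state of the endo meta path, and C8-C2 has covered 48% of the way to its product bond order. The computed structure of that path tells its two bonds apart: at the transition state of the endo meta path, C8-C2 is further along than C1-C5.

Where on the way to the products do these saddle points stand? The transition state is early in all four paths.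

How high is each of them? What follows is electronic energy at ωB97M-V/def2-TZVP on geometries from B3LYP-D3(BJ)/def2-SVP in the gas phase wherever nothing else is named, with each barrier counted from the separated molecules. The route to `COC(=O)[C@H]1C[C@H]2C[C@@H]1C=C2C` has a 12.6 kcal/mol barrier in electronic energy above the separated molecules at ωB97M-V/def2-TZVP//B3LYP-D3(BJ)/def2-SVP in the gas phase on the exo para path. The route to `COC(=O)[C@H]1C[C@@H]2C[C@H]1C=C2C` has an 11.3 kcal/mol barrier in electronic energy above the separated molecules at ωB97M-V/def2-TZVP//B3LYP-D3(BJ)/def2-SVP in the gas phase on the endo para path. The route to `COC(=O)[C@@H]1C[C@H]2C=C(C)[C@@H]1C2` has a 13.2 kcal/mol barrier in electronic energy above the separated molecules at ωB97M-V/def2-TZVP//B3LYP-D3(BJ)/def2-SVP in the gas phase on the exo meta path. The route to `COC(=O)[C@H]1C[C@H]2C=C(C)[C@@H]1C2` has an 11.9 kcal/mol barrier in electronic energy above the separated molecules at ωB97M-V/def2-TZVP//B3LYP-D3(BJ)/def2-SVP in the gas phase on the endo meta path.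

Do the two endo paths part? The barrier in electronic energy above the separated molecules at ωB97M-V/def2-TZVP//B3LYP-D3(BJ)/def2-SVP in the gas phase of the endo meta path and that of the endo para path lie 0.6 kcal/mol apart, which counts as about the same. In the calculation, the endo para path and the endo meta path lie too close to name a winner.

How do exo and endo stand within each pairing? Within the para pairing, the barrier in electronic energy above the separated molecules at ωB97M-V/def2-TZVP//B3LYP-D3(BJ)/def2-SVP in the gas phase on the exo para path, 12.6 kcal/mol, is higher than that on the endo para path, 11.3 kcal/mol. Within the meta pairing, the barrier in electronic energy above the separated molecules at ωB97M-V/def2-TZVP//B3LYP-D3(BJ)/def2-SVP in the gas phase on the exo meta path, 13.2 kcal/mol, is higher than that on the endo meta path, 11.9 kcal/mol.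

And across the pairings, where both the ends and the name differ? For one such couple, the barrier in electronic energy above the separated molecules at ωB97M-V/def2-TZVP//B3LYP-D3(BJ)/def2-SVP in the gas phase on the exo para path, 12.6 kcal/mol, and that on the endo meta path, 11.9 kcal/mol, are about the same. For another, going from the endo para path to the exo meta path raises the barrier in electronic energy above the separated molecules at ωB97M-V/def2-TZVP//B3LYP-D3(BJ)/def2-SVP in the gas phase by 1.9 kcal/mol, from 11.3 kcal/mol to 13.2 kcal/mol. All four paths span a range of 1.9 kcal/mol between the lowest and the highest value of the barrier in electronic energy above the separated molecules at ωB97M-V/def2-TZVP//B3LYP-D3(BJ)/def2-SVP in the gas phase in the series.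

That leaves the products, four bicyclic structures made of the same atoms. How do their reaction energies stand? Set side by side, in rising order of the reaction energy in electronic energy between the separate, relaxed molecules of the two sides at ωB97M-V/def2-TZVP//B3LYP-D3(BJ)/def2-SVP in the gas phase: the endo meta path, -31.5 kcal/mol, and the endo para path, -31.5 kcal/mol, and the exo para path, -31.5 kcal/mol, and the exo meta path, -31.4 kcal/mol, about the same.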